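`c1c(C([NH:2][C@@H:5]2[CH2:8][C@@H:7]([NH:3]C(C(=O)c3c[nH]c4c3c(ccc4)F)=O)[CH2:4][CH2:6][CH2:1]2)=O)cccc1`

Across this step every bond stays in place, and the configurations at C7 and C5 stay as drawn, as do the fluoroindole ketoamide on N3 and the benzoyl group on N2. The molecule is `c1c(C([NH:2][C@@H:5]2[CH2:8][C@@H:7]([NH:3]C(C(=O)c3c[nH]c4c3c(ccc4)F)=O)[CH2:4][CH2:6][CH2:1]2)=O)cccc1`. The atoms that move are the ring carbons C7-C4-C6-C1-C5-C8, with C8 lying between the carbons that bear the nitrogens. The motion is a cyclohexane ring passing out of its chair. Each side arm hangs from the ring through its nitrogen, on C7 and on C5. A neural network potential named OrbMol v2 yielded the structures and energies. The answer begins by reading where each nitrogen stands on the ring. N3 on C7 is axial and N2 on C5 is equatorial in the starting chair.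

The forecaster read the ring as a trans pair of amide nitrogens on C7 and C5, with C8 between them and no other substituent on the ring, and took the cost of bare cyclohexane as the baseline. The axial N3 was judged to bear only mild strain against axial hydrogens, because nitrogen is small and the ketoamide chain can rotate outward. In the twist-boat, the forecaster reasoned, both groups could sit roughly pseudo-equatorial and release that strain, which placed the end point a little below the parent value. The barrier was held to stay near the parent, as flattening the torsions added little eclipsing cost at C7 and C5 and the axial relief arrived only partly by then. A gas-phase hydrogen bond from the hydrogen on N2 to a carbonyl of the N3 chain was also considered, and if present in the start it would be strained during the motion and offset the small relief. With flexible side chains following along, the forecaster committed to a barrier near that of plain cyclohexane.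

The calculation now supplies the answer in full. The potential was fitted to ωB97M-V in def2-TZVPD. Every energy in this answer is set against a common reference. Counting starts at the starting form, with gas-phase electronic energy. The ring leaves the chair and reaches a saddle point 11.0 kcal/mol above the start. A single starting conformer stands behind the barrier. The two minima are a chair and a twist-boat. How far does the ring travel along this path? The total pucker of the ring moves from 0.58 Å through 0.59 Å at the transition state to 0.80 Å. Counted from the start, the final form is 6.4 kcal/mol higher. The ring in the twist-boat faces a return barrier of 4.6 kcal/mol.

Each forecast is now set beside its computed value. The guess of 10.5 kcal/mol for the barrier turned out 0.5 kcal/mol too low. The guess of 4.6 kcal/mol for the end minus the start lay 1.8 kcal/mol too low. The answer ends by stating what its path covers. This is the first leg of a ring inversion; the way on to the other chair was not computed. A last item concerns the pair of chairs. Whether this chair is the lower of the two was not computed.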